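Here is the step, `O=[C:3]1[CH2:2][C@:1](c2ccoc2)(C(F)(F)F)[O:6]1>>O=[C:3]=[O:6].FC(F)(F)[C:1](c1ccoc1)=[CH2:2]`, and you start with its bonds: C2-C3 and C1-O6 have to break, C2-C1 rises to a double bond, and O6-C3 rises to a double bond. As drawn, from left to right, this step is a loss of carbon dioxide from a beta-lactone ([2+2] cycloreversion to an alkene). What are you looking at on the left? One molecule, a lactone with a four-membered ring. Walk round that ring and you meet C1, C2, C3 and O6, and C3 also carries the unlabelled carbonyl oxygen. What sits at the reacting atoms? C1 is a stereocentre as drawn, and it bears the trifluoromethyl group and a furan ring, bound through a beta carbon of that furan. C2 is a methylene group. And on the right? Two molecules, one holding C1 and C2, the other holding C3 and O6. One product is carbon dioxide, `O=[C:3]=[O:6]`, in which C3 has a double bond to each of its two oxygens. The other product is the alkene `[CH2:2]=[C:1](c1ccoc1)C(F)(F)F`, with C2 as its methylene end. What has become of the stereocentre? C1 is now an alkene carbon, and the drawing of the product carries no stereo mark there.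

The level is B3LYP-D3(BJ)/def2-SVP in the gas phase, for geometries and harmonic frequencies too; both reaction energies are taken between the separate, relaxed molecules of the two sides, the reactant side's energy being taken off the product side's; the class is one in which one molecule becomes two; 298.15 K, every species an ideal gas at 1 atm. A correction of -13.7 kcal/mol leads from this step's reaction energy of -12.0 kcal/mol in electronic energy to -25.7 kcal/mol in free energy. -12.3 kcal/mol is the entropy term by itself: splitting one molecule into two trades vibration for translation and rotation; the rest of the correction, -1.4 kcal/mol, is zero-point energy and thermal enthalpy. For the 8,144 computed steps of whatever class in which one molecule becomes two, the largest with 24 non-hydrogen atoms, the correction has a median of -15.1 kcal/mol, and four in five lie between -17.1 kcal/mol and -13.3 kcal/mol; so a step of no known class is estimated by its electronic reaction energy less 15.1 kcal/mol, with 2.0 kcal/mol as the margin. That margin comes from the steps counted, most of which lose a small molecule, and does not hold for every class: many steps that split a molecule take off about 18 kcal/mol. -13.4 kcal/mol is the median correction of 172 counted steps of this one class; four in five of them lie from -14.3 kcal/mol to -13.1 kcal/mol; this step's own correction lies inside that range. The reaction energy in free energy of a further step of this class is estimated by its electronic reaction energy less 13.4 kcal/mol, the margin being 0.9 kcal/mol, that range's farthest reach from its median; a margin here is on the correction alone, not on the reaction energy's own accuracy. On this step, by the count of molecules alone, -12.0 kcal/mol less 15.1 kcal/mol gives -27.1 kcal/mol, 1.4 kcal/mol from the computed -25.7 kcal/mol: inside the count's margin of 2.0 kcal/mol. By the class's rule the estimate is -12.0 kcal/mol less 13.4 kcal/mol, or -25.4 kcal/mol: a gap of 0.3 kcal/mol to the computed -25.7 kcal/mol, inside that rule's margin of 0.9 kcal/mol; the nearer estimate is the class's.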